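A: Bonds made and broken in `c1coc([C@H:9]2[N:4]=[CH:7][CH2:6]2)c1>>c1coc(/[CH:9]=[N:4]/[CH:7]=[CH2:6])c1`: C6-C9 breaks, C6-C7 rises to a double bond, N4-C9 rises to a double bond, and C7-N4 drops to a single bond.

B: So nothing joins two atoms that were unconnected?

A: Right. Every change other than the break runs along a bond already drawn. As drawn, from left to right, this step is a four-electron ring opening of a 1-azetine.

B: What sits on the reacting atoms?

A: The reactant holds a four-membered ring with a furan ring as its one substituent. That furan ring stands on C9, which also keeps one hydrogen. C6 is a methylene carbon, and C7 carries one hydrogen.

B: Then the open questions. How far has C6-C9 stretched at the transition state? Have the other three bonds moved at the pace of the break? Does charge collect on either end of the breaking bond?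

A: Take the length. The calculation has C6-C9 measuring 1.57 Å at the reactant end of the path and C6-C9 measuring 2.09 Å at the transition state.

B: And the bond orders?

A: Bond orders are Wiberg bond orders in the IAO basis and charges are IAO charges, at B3LYP-D3(BJ)/def2-SVP. The optimised structure has a bond order of 0.56 for C6-C9 at the transition state, a bond order of 1.29 for C6-C7 and a bond order of 1.23 for N4-C9. Alongside stands a bond order of 1.65 for C7-N4. C6-C9 stands at 45% of its change in bond order.

B: Where does that place the saddle point on the path?

A: This is a central transition state, and along the path the bonds change in one stage.

B: The charges at the two ends of C6-C9?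

A: On the methylene end the calculation pairs a charge of -0.29 e on C6 at the reactant end of the path with a charge of -0.36 e on C6 at the transition state. On the end bearing the furan ring stand a charge of 0.00 e on C9 at the reactant end of the path and a charge of 0.01 e on C9 at the transition state.

B: How high is the climb, and where does the step end?

A: Energies are given in free energy (low modes after Grimme, 1 M) at ωB97M-V/def2-TZVP//B3LYP-D3(BJ)/def2-SVP in the gas phase, unless something else is named, and a barrier is counted from the reactant at its lowest located minimum. The calculation gives the step a barrier in free energy (low modes after Grimme, 1 M) above the reactant at its lowest located minimum at ωB97M-V/def2-TZVP//B3LYP-D3(BJ)/def2-SVP in the gas phase that comes to 28.1 kcal/mol. The computed end of the step is a reaction energy in free energy (low modes after Grimme, 1 M) between the separate, relaxed molecules of the two sides at ωB97M-V/def2-TZVP//B3LYP-D3(BJ)/def2-SVP in the gas phase that comes to -10.0 kcal/mol.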